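`C[S:9][O:3][C:8](C)(C)[C:1]#[C:6]c1ccc(C#N)cc1`

Start with the structures. S9 carries a methyl group and is bonded to O3; O3 sits on C8; C8 carries two methyl groups and the alkyne carbon C1; and the other alkyne carbon, C6, carries the aryl ring with its cyano group. The step as drawn: `C[S:9][O:3][C:8](C)(C)[C:1]#[C:6]c1ccc(C#N)cc1>>C[S@:9](=[O:3])[C:6](c1ccc(C#N)cc1)=[C:1]=[C:8](C)C`. As drawn, from left to right, this step is a [2,3]-sigmatropic rearrangement of a propargylic sulfenate to an allenyl sulfoxide. So C6-S9 forms, C8-O3 breaks, C1-C8 and S9-O3 each rise to a double bond, and C1-C6 drops from a triple to a double bond. At the transition state, the reacting atoms form a ring of five atoms.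

Open questions for later me: how high is this saddle point, how does the number move with the kind of energy, and from where is it counted?

Here the level is ωB97M-V/def2-TZVP//B3LYP-D3(BJ)/def2-SVP in the gas phase, energies are told in electronic energy and a barrier is measured from the reactant at its lowest located minimum, save where something else is named. The climb in bare electronic energy comes out as a 21.2 kcal/mol barrier above the reactant at its lowest located minimum, in electronic energy at ωB97M-V/def2-TZVP//B3LYP-D3(BJ)/def2-SVP in the gas phase.

Now go through the kinds of energy in turn. Zero-point energy comes next, with a 19.9 kcal/mol barrier above the reactant at its lowest located minimum, in electronic energy with zero-point energy at ωB97M-V/def2-TZVP//B3LYP-D3(BJ)/def2-SVP in the gas phase. For enthalpy, the calculation has a 19.7 kcal/mol barrier above the reactant at its lowest located minimum, in enthalpy at ωB97M-V/def2-TZVP//B3LYP-D3(BJ)/def2-SVP in the gas phase. As for the shift itself, going from electronic energy to enthalpy at B3LYP-D3(BJ)/def2-SVP in the gas phase lowers the barrier, counted from the reactant at its lowest located minimum, by 1.5 kcal/mol. Free energy is the next kind, and here the saddle point carries a 21.1 kcal/mol barrier above the reactant at its lowest located minimum, in free energy (harmonic, 1 atm) at ωB97M-V/def2-TZVP//B3LYP-D3(BJ)/def2-SVP in the gas phase. On the same question, going from electronic energy to free energy (harmonic, 1 atm) at B3LYP-D3(BJ)/def2-SVP in the gas phase moves the barrier, counted from the reactant at its lowest located minimum, by 0.1 kcal/mol: the two values count as about the same.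

Then the low modes. The treatment after Grimme places each vibration's entropy between that of a harmonic oscillator and that of a free rotor, closer to the rotor the softer the vibration, while zero-point energy and enthalpy stay harmonic. With this treatment the saddle point carries a 20.4 kcal/mol barrier above the reactant at its lowest located minimum, in free energy (low modes after Grimme, 1 atm) at ωB97M-V/def2-TZVP//B3LYP-D3(BJ)/def2-SVP in the gas phase.

The standard state comes last. The harmonic treatment gives a 21.1 kcal/mol barrier above the reactant at its lowest located minimum, in free energy (harmonic, 1 M) at ωB97M-V/def2-TZVP//B3LYP-D3(BJ)/def2-SVP in the gas phase. The treatment after Grimme gives a 20.4 kcal/mol barrier above the reactant at its lowest located minimum, in free energy (low modes after Grimme, 1 M) at ωB97M-V/def2-TZVP//B3LYP-D3(BJ)/def2-SVP in the gas phase.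

From where is the barrier counted? One molecule rearranges here, so there are no two partners to pull apart. The other starting point on hand is the end of the path itself, with a 21.2 kcal/mol barrier above the minimum at the reactant end of the path, in electronic energy at ωB97M-V/def2-TZVP//B3LYP-D3(BJ)/def2-SVP in the gas phase.

Now where the step leads. The step comes with a 7.1 kcal/mol reaction energy between the minima at the two ends of the path, in electronic energy at B3LYP-D3(BJ)/def2-SVP in the gas phase. The step also has a -0.6 kcal/mol reaction energy between the minima at the two ends of the path, in electronic energy at ωB97M-V/def2-TZVP//B3LYP-D3(BJ)/def2-SVP in the gas phase.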